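`C[B:2](CC#N)[CH2:4][C:6]#[N:8]`

How high is the barrier for this boron shift, and what does that number depend on?

Start with what the drawing shows. Boron B2 carries a methyl group and two cyanomethyl arms. One arm reacts: its methylene carbon C4 sits on B2 and next to the cyano carbon C6, and C6 ends in the nitrogen N8. The methyl group and the second arm stay as they are on both sides of the arrow. Here is the step: `C[B:2](CC#N)[CH2:4][C:6]#[N:8]>>C[B:2](CC#N)[N:8]=[C:6]=[CH2:4]`. Read it bond by bond. B2-N8 forms and B2-C4 breaks. C4-C6 rises to a double bond, and C6-N8 goes from the triple bond on the left to a double bond. The step drawn here, read from left to right, is a 1,3 shift of boron from carbon to nitrogen in alpha-boryl nitriles.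

What would one expect from these structures alone? The forecaster reasoned that the nitrogen lone pair would be the natural partner for the empty p orbital on boron. The forecaster thought the barrier would come from bending the angle at C6 and from stretching B2-C4 while the nitrogen was still poorly engaged. The forecaster expected the acidic boron to pull that barrier down somewhat. The forecaster judged that donation from nitrogen into boron would be worth a good deal in the product. It reasoned that the cumulated double bonds would cost that amount and a little more, so the step should be uphill.

Now the height itself. Here the level is ωB97M-V/def2-TZVP//B3LYP-D3(BJ)/def2-SVP in the gas phase, energies are told in electronic energy and a barrier is measured from the reactant at its lowest located minimum, save where something else is named. The calculation finds a 26.5 kcal/mol barrier in electronic energy above the reactant at its lowest located minimum at ωB97M-V/def2-TZVP//B3LYP-D3(BJ)/def2-SVP in the gas phase for this shift. The blind forecast of 29.0 kcal/mol for the barrier in electronic energy above the reactant at its lowest located minimum at ωB97M-V/def2-TZVP//B3LYP-D3(BJ)/def2-SVP in the gas phase lies 2.5 kcal/mol over the calculated value.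

Next, keep the structures and change only the method behind the energy. One set of structures, the saddle point and the minima on both sides as optimised at B3LYP-D3(BJ)/def2-SVP, gives a barrier in electronic energy above the reactant at its lowest located minimum in the gas phase of 26.2 kcal/mol at B3LYP-D3(BJ)/def2-SVP, 27.8 kcal/mol at B3LYP-D3(BJ)/def2-TZVP, 23.7 kcal/mol at M06-2X/6-31G(d), 26.7 kcal/mol at ωB97X-D/def2-SVP and 26.5 kcal/mol at ωB97M-V/def2-TZVP. Each of these can be set against the method that produced the geometry, so take three comparisons in turn. Going from B3LYP-D3(BJ)/def2-SVP to B3LYP-D3(BJ)/def2-TZVP//B3LYP-D3(BJ)/def2-SVP, in electronic energy in the gas phase, raises the barrier, counted from the reactant at its lowest located minimum, by 1.6 kcal/mol. The second comparison runs the other way: going from B3LYP-D3(BJ)/def2-SVP to M06-2X/6-31G(d)//B3LYP-D3(BJ)/def2-SVP, in electronic energy in the gas phase, lowers the barrier, counted from the reactant at its lowest located minimum, by 2.5 kcal/mol. For the last comparison, going from B3LYP-D3(BJ)/def2-SVP to ωB97X-D/def2-SVP//B3LYP-D3(BJ)/def2-SVP, in electronic energy in the gas phase, moves the barrier, counted from the reactant at its lowest located minimum, by 0.5 kcal/mol: the two values count as about the same.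

Two solvents remain, each with two continuum models. With the first solvent, at B3LYP-D3(BJ)/def2-SVP, in electronic energy, a conductor-like polarizable continuum model of acetonitrile in place of the gas phase raises the barrier, counted from the reactant at its lowest located minimum, by 3.3 kcal/mol. The second model of that solvent brings its own figure: at B3LYP-D3(BJ)/def2-SVP, in electronic energy, the SMD (solvation model based on density) continuum model of acetonitrile in place of the gas phase raises the barrier, counted from the reactant at its lowest located minimum, by 3.9 kcal/mol. For the other solvent, at B3LYP-D3(BJ)/def2-SVP, in electronic energy, a conductor-like polarizable continuum model of toluene in place of the gas phase raises the barrier, counted from the reactant at its lowest located minimum, by 1.7 kcal/mol. Its second model completes the set: at B3LYP-D3(BJ)/def2-SVP, in electronic energy, the SMD (solvation model based on density) continuum model of toluene in place of the gas phase raises the barrier, counted from the reactant at its lowest located minimum, by 1.6 kcal/mol.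

That leaves the question of where the step leads. The step ends with a reaction energy that comes to -1.5 kcal/mol in electronic energy between the minima at the two ends of the path at ωB97M-V/def2-TZVP//B3LYP-D3(BJ)/def2-SVP in the gas phase. The geometry's own method gives a reaction energy that comes to -8.4 kcal/mol in electronic energy between the minima at the two ends of the path at B3LYP-D3(BJ)/def2-SVP in the gas phase. Another count gives a reaction energy that comes to 0.3 kcal/mol in electronic energy between the reactant and the product, each at its lowest located minimum at ωB97M-V/def2-TZVP//B3LYP-D3(BJ)/def2-SVP in the gas phase. The blind forecast of 6.0 kcal/mol for the reaction energy in electronic energy between the reactant and the product, each at its lowest located minimum at ωB97M-V/def2-TZVP//B3LYP-D3(BJ)/def2-SVP in the gas phase lies 5.7 kcal/mol over the calculated value.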